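What sits on the reacting atoms? In `C[C:3]1=[N+:5]([O-:6])CCC1.CO/[CH:1]=[CH:2]/C>>CO[C@@H:1]1[C@:3]2(C)CCC[N:5]2[O:6][C@H:2]1C`, C3 carries a methyl group and stands in a five-membered ring with N5, and N5 bears the formally negative O6. On the alkene, C1 carries the methoxy group and C2 carries a methyl group.

The step drawn here, read from left to right, is a 1,3-dipolar cycloaddition of a nitrone to an alkene.

Which bonds must change? C3-C1 forms and O6-C2 forms. C3-N5 drops to a single bond, and C1-C2 drops to a single bond. The reacting atoms make a ring of five atoms, and the transition state is exo. Endo and exo go by the alkene's methyl group here, and not by its ether group.

How high should the barrier be? From the structures one would expect the pairing of the methoxy-bearing C1 with C3 to be the less natural one. The forecaster reasoned that the transition state would lose some orbital match. It argued that C3 would become a quaternary centre and that the transition state would come late. The forecaster concluded that both would push the barrier up.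

And how much energy should the step release? The forecaster reasoned that exchanging two pi bonds for two sigma bonds would release energy. It thought that the quaternary centre, the lost conjugation and the fused bicyclic system would take back a portion of that gain.

Now to the saddle point itself. Unless something else is named, an energy here is an electronic energy at ωB97M-V/def2-TZVP on geometries from B3LYP-D3(BJ)/def2-SVP in the gas phase and a barrier is counted from the separated molecules. The calculation finds a 17.0 kcal/mol barrier above the separated molecules, in electronic energy at ωB97M-V/def2-TZVP//B3LYP-D3(BJ)/def2-SVP in the gas phase. The blind forecast of 15.5 kcal/mol for the barrier in electronic energy above the separated molecules at ωB97M-V/def2-TZVP//B3LYP-D3(BJ)/def2-SVP in the gas phase proved 1.5 kcal/mol too low, which counts as a hit.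

From where is that counted? The partners also form a complex, and from that starting point the computed saddle point stands at a 22.4 kcal/mol barrier above the complex of the two partners, in electronic energy at ωB97M-V/def2-TZVP//B3LYP-D3(BJ)/def2-SVP in the gas phase. Counted from the complex of the two partners the barrier in electronic energy at B3LYP-D3(BJ)/def2-SVP in the gas phase is 7.4 kcal/mol higher than counted from the separated molecules. One caution: in a basis of this size each partner borrows the other's basis functions once the two are close, which lowers the complex and the transition state by a few kcal/mol against the separated molecules (basis-set superposition).

What does the choice of level do on fixed geometries? On the geometries optimised at B3LYP-D3(BJ)/def2-SVP, the saddle point's and those of the minima on both sides, the barrier in electronic energy above the separated molecules in the gas phase comes to 12.3 kcal/mol at B3LYP-D3(BJ)/def2-SVP, 17.2 kcal/mol at PBE0-D3(BJ)/def2-TZVP, 20.7 kcal/mol at ωB97X-D/def2-TZVP and 17.0 kcal/mol at ωB97M-V/def2-TZVP. Take the shift for each level on its own: set against B3LYP-D3(BJ)/def2-SVP, PBE0-D3(BJ)/def2-TZVP//B3LYP-D3(BJ)/def2-SVP raises the barrier, counted from the separated molecules, by 4.9 kcal/mol; both barriers are in electronic energy in the gas phase. Beside that stands a second shift: set against B3LYP-D3(BJ)/def2-SVP, ωB97X-D/def2-TZVP//B3LYP-D3(BJ)/def2-SVP raises the barrier, counted from the separated molecules, by 8.4 kcal/mol; both barriers are in electronic energy in the gas phase.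

Where does the step lead? The step has a -22.4 kcal/mol reaction energy between the minima at the two ends of the path, in electronic energy at ωB97M-V/def2-TZVP//B3LYP-D3(BJ)/def2-SVP in the gas phase. The same path shows a -14.6 kcal/mol reaction energy between the minima at the two ends of the path, in electronic energy at B3LYP-D3(BJ)/def2-SVP in the gas phase. The two sides show a -28.4 kcal/mol reaction energy between the separate, relaxed molecules of the two sides, in electronic energy at ωB97M-V/def2-TZVP//B3LYP-D3(BJ)/def2-SVP in the gas phase. The blind forecast of -27.0 kcal/mol for the reaction energy in electronic energy between the separate, relaxed molecules of the two sides at ωB97M-V/def2-TZVP//B3LYP-D3(BJ)/def2-SVP in the gas phase proved 1.4 kcal/mol too high, which counts as a hit.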